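`C[N+:3](=[CH2:9])[N-:5]C(=O)C(F)(F)F.NC(=O)[CH:7]=[CH2:1]>>C[N:3]1[CH2:9][C@@H:7](C(N)=O)[CH2:1][N:5]1C(=O)C(F)(F)F`

`C[N+:3](=[CH2:9])[N-:5]C(=O)C(F)(F)F.C[CH:7]=[CH2:1]>>C[N:3]1[CH2:9][C@H:7](C)[CH2:1][N:5]1C(=O)C(F)(F)F`

Each of the two reactions drawn here, read from left to right, is a 1,3-dipolar cycloaddition of an azomethine imine to an alkene.

What stays the same in the carbamoyl member and the methyl member is the dipole, an azomethine imine whose chain runs C9, N3, N5. C9 is a methylene end, double-bonded to N3; N3 carries a methyl group and a formal positive charge; N5 carries a formal negative charge and a trifluoroacetyl group. The partner is a monosubstituted alkene each time: C1 is a terminal methylene, double-bonded to C7, and C7 holds one hydrogen and the one group that differs. In the carbamoyl member that group is the carbamoyl group, and the alkene is acrylamide; in the methyl member it is a methyl group, and the alkene is propene. Worth keeping straight: the group stands directly on C7, an atom that gains a bond in the reaction.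

Bond changes, the same for both: C9-C7 forms and N5-C1 forms, one new bond at each end of the dipole. C9-N3 drops to a single bond, and C7-C1 drops to a single bond. No bond is drawn as broken outright. The products are saturated five-membered rings with two neighbouring nitrogens. The ring runs N3, C9, C7, C1, N5 and back to N3; N3 keeps its methyl group, N5 keeps its trifluoroacetyl group, and both formal charges are gone. C7, the ring carbon between the two methylenes, is a stereocentre and bears the carbamoyl group in one product and the methyl group in the other.

Both kinds of energy are computed on one set of geometries, optimised at B3LYP-D3(BJ)/def2-SVP, with the harmonic frequencies from there; both members' barriers are counted from the separated molecules; gaps of 1.0 kcal/mol or less are left uncalled; the level and the medium stay the same throughout: B3LYP-D3(BJ)/def2-SVP, in the gas phase; the zero-point-corrected energy is the electronic energy plus the zero-point energy of the harmonic vibrations. The members are compared by their exo transition states, and the endo ones are left out.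

In electronic energy the barrier is 2.1 kcal/mol for the carbamoyl member and 6.3 kcal/mol for the methyl member, a gap of 4.2 kcal/mol with the carbamoyl member as the lower.

In the zero-point-corrected energy, the carbamoyl member has a barrier of 3.6 kcal/mol and the methyl member one of 7.9 kcal/mol; the carbamoyl member's is the lower by 4.3 kcal/mol.

The carbamoyl member's barrier moves by +1.5 kcal/mol from electronic energy to the zero-point-corrected energy, the methyl member's by +1.6 kcal/mol; taken as the methyl member's barrier less the carbamoyl member's, the gap is +4.2 kcal/mol in electronic energy and +4.3 kcal/mol in the zero-point-corrected energy, a move of 0.1 kcal/mol.

Across 105 counted pairs of 134 reactions in this class, by size, the median move is 1.6 kcal/mol for a barrier and 0.2 kcal/mol for a gap, and eight gaps of ten move by 0.5 kcal/mol or less; of the 79 pairs with a called gap in electronic energy the order is the same in the zero-point-corrected energy for 79, the other way round for none and too close to call for none; this pair is one of those counted.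

Should a further pair of this class come up, carry the gap over from electronic energy to the zero-point-corrected energy unchanged and allow 0.5 kcal/mol, which covers eight cases of ten; a barrier by itself moves by 1.6 kcal/mol in the median, at least twice as far as a gap (0.2 kcal/mol); what is counted is what the change of the kind of energy does to a pair's gap, not the error of the harmonic treatment.

For this pair the gap's move is 0.1 kcal/mol: within the 0.5 kcal/mol that covers eight cases of ten; the carbamoyl member has the lower barrier in electronic energy and in the zero-point-corrected energy alike: the order holds.

How often such an estimate holds was counted on some computed cases of the class; for further cases it may hold less often.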